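The bonds to make and break in `[H]/[N:6]=[CH:2]/[CH:7]1C[C:9]1(N)[CH3:4]>>N[C:9](C/[CH:7]=[CH:2]\[NH2:6])=[CH2:4]`: N6-H4 forms, C4-H4 breaks and C9-C7 breaks. Its class: steps of two public data sets, computed anew, in which bonds between the same elements form, break and change their order in the same pattern.

Now what is actually on the page. The reactant is a cyclopropane carrying an imine. Its three ring carbons are C7, C9 and one unlabelled methylene. C7 bears one hydrogen and the imine carbon C2. C2 bears one hydrogen and is double-bonded to N6. N6 bears one hydrogen of its own, drawn on the side of that double bond opposite to C7. C9 bears two groups outside the ring: an amino group and a methyl group. The methyl carbon is C4, and H4 is one of its three hydrogens. The amino group on C9 takes no part in the list of changing bonds. H4 moves from C4 to N6, a transfer between the methyl group on C9 and the imine nitrogen on the side chain at C7. At the saddle point the reacting atoms form a ring of six atoms: H4, N6, C2, C7, C9 and C4. The unlabelled methylene is bonded to C7 and C9 on both sides of the reaction.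

The product is an open chain, with the three-membered ring gone. C9-C4 rises to a double bond, leaving C4 as a terminal methylene on C9. C2-C7 rises to a double bond, drawn with the unlabelled methylene and N6 on the same side. N6-C2 drops to a single bond, and N6 now bears two hydrogens, the former H4 and the one it had.

On geometries from B3LYP-D3(BJ)/def2-SVP throughout: electronic energies in the gas phase, with barriers from the minimum at the reactant end of the path. Between M06-2X/def2-TZVP and ωB97M-V/def2-TZVP this step's barrier moves by -0.7 kcal/mol: from 28.4 kcal/mol to 27.7 kcal/mol. Of its class 41 steps are computed alike: for them that move has a median of +1.7 kcal/mol, and eight of ten lie between +0.6 kcal/mol and +2.3 kcal/mol: this step lies under the lower end of that span. What to allow for on a next step of this class computed alike: 1.1 kcal/mol around the barrier at M06-2X/def2-TZVP with the class's median added, as in eight of ten or more of these steps. For this step the sum did not come within the allowance: 30.1 kcal/mol, 2.4 kcal/mol from its barrier at ωB97M-V/def2-TZVP; taken as it is, the barrier at M06-2X/def2-TZVP misses that at ωB97M-V/def2-TZVP by 0.7 kcal/mol; this step is one of the 41 steps counted.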